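The structures as drawn, `c1c2-c3ccccc3C3(c2ccc1)C(=O)N(CCCC/[CH:3]=[C:4](/CC)[O:5][CH2:2][CH:1]=[CH2:6])C(=O)N3>>N1(C(NC2(C1=O)c1ccccc1-c1ccccc21)=O)CCCC[C@H:3]([CH2:6][CH:1]=[CH2:2])[C:4](CC)=[O:5]`, put an ethyl group and O5 on C4, and one hydrogen and a chain of four methylene groups on C3. On the other side of O5, C2 is a methylene group, C1 carries one hydrogen, and C6 is a terminal methylene group. The chain from C3 ends at a ring nitrogen. That ring is five-membered and holds two carbonyl groups, and its spiro carbon also belongs to a second five-membered ring set between two benzene rings. This ring system is drawn alike on both sides of the arrow.

Which bonds have to change? Comparing the two sides, C6-C3 forms and C2-O5 breaks. C4-C3 becomes single and O5-C4 becomes a double bond, which leaves a ketone at C4 with its ethyl group in place. C1-C2 becomes a double bond and C6-C1 turns into a single bond, and the allyl unit is then bound to C3 through C6. In the product, C3 is a stereocentre as drawn.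

As drawn, the step is the Claisen rearrangement of an allyl enol ether.

Two questions are open for the saddle point. How long are the forming and breaking bonds there, and what are their bond orders? The lengths need a reference on each side, and the calculation places C2-O5 at 1.42 Å at the reactant end and C6-C3 at 1.55 Å in the path's last minimum. The optimised structure of the saddle point has 2.25 Å for C6-C3 and 1.87 Å for C2-O5 at the saddle point.

GFN2-xTB provided the Wiberg bond orders. In these terms, the saddle point carries a bond order of 0.31 for C6-C3 at the saddle point and a bond order of 0.48 for C2-O5. What of the bonds that change only in order? The enol ether part has a bond order of 1.46 for C4-C3 and a bond order of 1.35 for O5-C4. The allyl part has a bond order of 1.36 for C1-C2 and a bond order of 1.56 for C6-C1.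

Two questions on energy remain: how high does the barrier lie, and where does the step finish?

A neural network potential named OrbMol v2 produced structures and energies. The scale is gas-phase electronic energy, from the path's first minimum, where nothing else is named. The calculation finds a barrier of 28.6 kcal/mol. For the step as a whole, the computed value is a reaction energy of -22.5 kcal/mol between the two end minima. The path was followed from one initial conformer. The potential stands in for ωB97M-V with def2-TZVPD. The energy of the saddle point was lowered by three tenths of a kcal/mol, to match DFT on steps of this kind.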